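In `CC/[N:3]=[N+:2](\C)[N-:7]C(C)=O.C[CH:6]=[CH2:5]>>CC[N:3]1[N:2](C)[N:7](C(C)=O)[C@@H:6](C)[CH2:5]1`, the bonds to be made are N3-C5 and N7-C6, and no atom has to leave its bonded neighbour outright. As drawn, from left to right, this step is a 1,3-dipolar cycloaddition of an azimine to an alkene. The azimine on the left is an open chain of three nitrogens, N3, N2 and N7, with a double bond between N3 and N2. N3 bears an ethyl group. N2, the middle atom, bears a methyl group and a formal positive charge. N7 carries a formal negative charge and an acetyl group. The alkene on the left is propene: C5 is its methylene end, and C6 carries a methyl group and one hydrogen. On the right stands one neutral molecule, a saturated five-membered ring of three nitrogens and two carbons, in which the formal charges of N2 and N7 are gone. N3-N2 drops to a single bond, and C5-C6 drops to a single bond. In the product, N3 has the ethyl group, N2 and C5 as its three neighbours, and N7 has the acetyl group, N2 and C6. C5 is a ring methylene, and C6 is drawn as a stereocentre with one defined configuration. All energies are electronic energies in the gas phase; a reaction energy is the difference between the separate, relaxed molecules of the two sides; both levels are run on one set of geometries, from B3LYP-D3(BJ)/def2-SVP. This step's reaction energy reads -40.5 kcal/mol at B3LYP/def2-SVP and -49.8 kcal/mol at B3LYP-D3(BJ)/def2-SVP: the reaction energy shifts by -9.3 kcal/mol. Within the class, over 232 counted steps, the same change of level shifts the reaction energy by -9.4 kcal/mol in the median, by -10.9 kcal/mol to -7.8 kcal/mol in eight of ten; this step is among those counted and lies inside that span. With a further step of this class in hand, its reaction energy at B3LYP/def2-SVP less 9.4 kcal/mol stands for the one at B3LYP-D3(BJ)/def2-SVP, usually to within 1.6 kcal/mol, that span's farthest reach from its median; the margin is on the shift between the two levels alone, not on how accurate either level is. Worked on this step, -40.5 kcal/mol less 9.4 kcal/mol makes -49.9 kcal/mol, where B3LYP-D3(BJ)/def2-SVP gives -49.8 kcal/mol; 0.1 kcal/mol apart, inside the margin.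

How often such an estimate holds was counted on some computed cases of the class; for further cases it may hold less often.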